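`C[C:2](/[CH:8]=[CH:6]\O)=[C:9](\C)N`

What can be read off the drawing with any confidence? C9 carries an amino group and a methyl group. C6 carries a hydroxy group and one hydrogen. C2 carries a methyl group, and C8 carries one hydrogen. C9 is double-bonded to C2, C8 is double-bonded to C6, and a single bond joins C2 to C8. The step as drawn is `C[C:2](/[CH:8]=[CH:6]\O)=[C:9](\C)N>>C[C:2]1=[CH:8][CH:6](O)[C:9]1(C)N`. Read from left to right, it joins the two ends of that chain: C9-C6 forms and closes a four-membered ring of C9, C2, C8 and C6. In the drawn ring, C9-C2 drops to a single bond, C2-C8 rises to a double bond and C6-C8 drops to a single bond. C9 ends up with four single bonds and no hydrogen.

That much is drawing. What would one expect from it? The forecaster pictured C9 and C6 as the two ends of a conjugated chain. It reasoned that the lone pairs of the amino and hydroxy groups would be conjugated into that chain. It judged that closure would put both groups on saturated carbons of a four-membered ring and lose that conjugation. The forecaster concluded that the closure should be clearly uphill. It expected the forward barrier to exceed the barrier of the reverse opening by that energy of reaction. The forecaster inferred a late transition state for an uphill step, with C9 and C6 already close there. A single forming bond with no separable events should give a path of one stage.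

A sceptic wants each of these tested: how high is the climb, where on the path does the saddle point stand, and in how many stages does the path run? What must be fixed to compare any numbers at all? What follows is electronic energy at B3LYP-D3(BJ)/def2-SVP in the gas phase wherever nothing else is named, with each barrier counted from the minimum at the reactant end of the path. The bond orders are of Wiberg's kind, in the IAO basis and the charges are IAO charges.

Which distance is the one to follow along the path? The ring cannot exist until C9 and C6 are bonded, so C9-C6 is the one to read. 26% into the stretch of the path in which the bonds change, the electronic energy at B3LYP-D3(BJ)/def2-SVP in the gas phase stands at 53.9 kcal/mol above the minimum at the reactant end of the path; C9-C6 is 2.47 Å long (bond order 0.25).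

How high does the energy go beyond that point? The calculation gives a barrier of 57.3 kcal/mol in electronic energy above the minimum at the reactant end of the path at B3LYP-D3(BJ)/def2-SVP in the gas phase. Beside it stands a barrier of 58.8 kcal/mol in electronic energy above the minimum at the reactant end of the path at ωB97M-V/def2-TZVP//B3LYP-D3(BJ)/def2-SVP in the gas phase. As for the height, the blind forecast of 38.0 kcal/mol for the barrier in electronic energy above the minimum at the reactant end of the path at B3LYP-D3(BJ)/def2-SVP in the gas phase lies 19.3 kcal/mol under the calculated value.

A height alone leaves the position open, so where on the path does the maximum stand? The transition state lies at 44% of the stretch of the path in which the bonds change. And how far along must one go for the new bond to reach the midpoint of its change? C9-C6 is half changed at 49% of that stretch. Now C9 and C6 once more, at that same place on the path. 49% into the stretch of the path in which the bonds change, the electronic energy at B3LYP-D3(BJ)/def2-SVP in the gas phase stands at 57.0 kcal/mol above the minimum at the reactant end of the path; C9-C6 is 2.27 Å long (bond order 0.48). The point at 49% of that stretch is not the path's end: its energy stands 42.8 kcal/mol above the minimum at the product end of the path. The step carries a 14.2 kcal/mol reaction energy in electronic energy between the minima at the two ends of the path at B3LYP-D3(BJ)/def2-SVP in the gas phase.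

Where does all this put the transition state? The blind forecast that the transition state would be late does not hold: judged by how far the bond changes have come, the transition state is central. And how many stages does the path have? The forecast that the path would run in one stage holds: the path runs in one stage.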